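In `CO[C:4]([CH:2]=[CH2:1])=[CH2:6].FC(F)[CH:3]=[O:8]>>CO[C:4]1=[CH:2][CH2:1][C@H:3](C(F)F)[O:8][CH2:6]1`, the methoxy group sits on C4, an inner carbon of the diene, which is bonded to C2 and to the methylene end C6. The other methylene end, C1, is bonded to C2, which carries one hydrogen. On the second molecule, the difluoromethyl group sits on C3, the carbonyl carbon, whose oxygen is O8. Two bonds form: C1-C3 and C6-O8. C3-O8 drops to a single bond, C1-C2 and C4-C6 each drop to a single bond, and C2-C4 rises to a double bond. The product is a ring of six atoms, with the methoxy group on C4 and the difluoromethyl group on C3.

The step drawn here, read from left to right, is a hetero-Diels-Alder reaction of a diene with a heterodienophile.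

The saddle point of this step and the minima on both sides were optimised at B3LYP-D3(BJ)/def2-SVP, and every other level here is a single point on those structures. At the saddle point the reacting atoms form a ring of six atoms, and the transition state is endo, with the difluoromethyl group as the reference group. What does each single point do to the barrier? How high is the barrier at each level, and what is the reaction energy at each?

Energies are given in electronic energy at B3LYP-D3(BJ)/def2-SVP in the gas phase and a barrier is counted from the separated molecules, unless something else is named.

The series opens with one functional and one basis set: with B3LYP-D3(BJ)/def2-SVP as the reference, M06-2X/6-31G(d)//B3LYP-D3(BJ)/def2-SVP gives a barrier, counted from the separated molecules, that is 2.1 kcal/mol higher, in electronic energy in the gas phase. For the same functional with a second basis set, with B3LYP-D3(BJ)/def2-SVP as the reference, M06-2X/6-311+G(d,p)//B3LYP-D3(BJ)/def2-SVP gives a barrier, counted from the separated molecules, that is 4.5 kcal/mol higher, in electronic energy in the gas phase. With a third basis set on that functional, with B3LYP-D3(BJ)/def2-SVP as the reference, M06-2X/def2-TZVP//B3LYP-D3(BJ)/def2-SVP gives a barrier, counted from the separated molecules, that is 6.0 kcal/mol higher, in electronic energy in the gas phase. A change of functional on the third basis set closes the series, and with B3LYP-D3(BJ)/def2-SVP as the reference, ωB97M-V/def2-TZVP//B3LYP-D3(BJ)/def2-SVP gives a barrier, counted from the separated molecules, that is 6.3 kcal/mol higher, in electronic energy in the gas phase.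

Now the barriers themselves. The reference for these shifts is a 17.4 kcal/mol barrier in electronic energy above the separated molecules at B3LYP-D3(BJ)/def2-SVP in the gas phase. The first single point yields a 19.5 kcal/mol barrier in electronic energy above the separated molecules at M06-2X/6-31G(d)//B3LYP-D3(BJ)/def2-SVP in the gas phase. The second yields a 21.9 kcal/mol barrier in electronic energy above the separated molecules at M06-2X/6-311+G(d,p)//B3LYP-D3(BJ)/def2-SVP in the gas phase. The third yields a 23.4 kcal/mol barrier in electronic energy above the separated molecules at M06-2X/def2-TZVP//B3LYP-D3(BJ)/def2-SVP in the gas phase. The fourth yields a 23.7 kcal/mol barrier in electronic energy above the separated molecules at ωB97M-V/def2-TZVP//B3LYP-D3(BJ)/def2-SVP in the gas phase.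

The two ends of the step remain, taken in the same sequence of levels. The reference level assigns a reaction energy of -34.1 kcal/mol in electronic energy between the separate, relaxed molecules of the two sides at B3LYP-D3(BJ)/def2-SVP in the gas phase. The first single point assigns a reaction energy of -40.8 kcal/mol in electronic energy between the separate, relaxed molecules of the two sides at M06-2X/6-31G(d)//B3LYP-D3(BJ)/def2-SVP in the gas phase. The second assigns a reaction energy of -35.5 kcal/mol in electronic energy between the separate, relaxed molecules of the two sides at M06-2X/6-311+G(d,p)//B3LYP-D3(BJ)/def2-SVP in the gas phase. The third assigns a reaction energy of -34.6 kcal/mol in electronic energy between the separate, relaxed molecules of the two sides at M06-2X/def2-TZVP//B3LYP-D3(BJ)/def2-SVP in the gas phase. The fourth assigns a reaction energy of -33.4 kcal/mol in electronic energy between the separate, relaxed molecules of the two sides at ωB97M-V/def2-TZVP//B3LYP-D3(BJ)/def2-SVP in the gas phase.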